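The bonds to be made and broken are read from the reaction as drawn: `O=[C:2]=[CH2:8].FC(F)(F)C=[C:9]=[O:6]>>O=[C:2]1[CH2:8]/[C:9](=C\C(F)(F)F)[O:6]1`. As drawn, from left to right, this step is a [2+2] cycloaddition of two ketenes to a 4-alkylidene beta-lactone (the diketene type). Two bonds form, C8-C9 and C2-O6, and each joins an atom of one ketene to an atom of the other. The left side holds two separate molecules. The first, `[CH2:8]=[C:2]=O`, is the unsubstituted ketene: its methylene end C8 is double-bonded to the central carbon C2, which also carries a doubly bonded oxygen that takes no part in the new bonds. The second, `[O:6]=[C:9]=CC(F)(F)F`, is the ketene that bears a trifluoromethyl group: its central carbon C9 is double-bonded to the oxygen O6 and also to a carbon carrying one hydrogen and that trifluoromethyl group. Of the double bonds, C8-C2 drops to a single bond and C9-O6 drops to a single bond; each keeps one link between its two atoms, and neither pair of atoms comes apart. The right side is one molecule, `O=[C:2]1[CH2:8]/[C:9](=C\C(F)(F)F)[O:6]1`, with a ring of four atoms. That ring holds C2, C8, C9 and O6 in this sequence, with O6 closing it back to C2. The trifluoromethyl group stands one carbon away from C9, outside the ring, and C8 carries only hydrogen beyond its ring bonds. A single level serves throughout, B3LYP-D3(BJ)/def2-SVP in the gas phase, for geometries and harmonic frequencies too; the class is one in which two molecules become one; for both reaction energies the reactant side's energy is taken off the product side's: a difference between the separate, relaxed molecules of the two sides. This step's reaction energy: -28.7 kcal/mol in electronic energy, -23.6 kcal/mol with zero-point energy; the correction is +5.1 kcal/mol. Zero-point energy is what vibrations hold even at absolute zero; one molecule made from two has more vibrations than the two had together. Across all classes, over 22,029 computed steps in which two molecules become one (none larger than 28 non-hydrogen atoms), the middle one of the corrections is +4.5 kcal/mol; four in five stay between +3.4 kcal/mol and +5.6 kcal/mol; for a step whose class is not counted, that gives: electronic reaction energy plus 4.5 kcal/mol, margin 1.1 kcal/mol. That margin comes from the classes counted, most of them cycloadditions, and holds less often outside them. The 134 steps counted for this class have their median correction at +4.1 kcal/mol, and four in five of the corrections lie between +3.8 kcal/mol and +4.7 kcal/mol; this step's own correction lies over that range. On a further step of the class the estimate of the reaction energy with zero-point energy is its electronic reaction energy plus 4.1 kcal/mol, give or take 0.6 kcal/mol, that range's farthest reach from its median; neither margin says how accurate a reaction energy is at this level: each measures the spread of the correction. The coarser rule, worked on this step, gives -24.2 kcal/mol where the calculation has -23.6 kcal/mol: 0.6 kcal/mol apart, inside the coarser rule's margin of 1.1 kcal/mol. With the class known, -28.7 kcal/mol plus 4.1 kcal/mol comes to -24.6 kcal/mol, which leaves 1.0 kcal/mol to the computed -23.6 kcal/mol, outside the class's margin of 0.6 kcal/mol; here the coarser rule comes nearer.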